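A: Begin with the groups in `CNC(=O)[C:2](/[CH:4]=[CH:6]/CCC[CH:7]=[CH2:5])=[CH2:3]>>CNC(=O)[C:2]1=[CH:4][C@@H:6]2CCC[C@@H:7]2[CH2:5][CH2:3]1`. C2 carries the methyl amide group and is bonded to C3, a methylene end, and to C4. C6 carries a chain of three methylene groups that ends at C7, and C5 is the methylene end on C7.

B: Which bonds change?

A: C6-C7 forms and C3-C5 forms. C2-C3, C4-C6 and C5-C7 each drop to a single bond, and C2-C4 rises to a double bond. The drawn product has a six-membered ring of C2, C4, C6, C7, C5 and C3, fused at C6-C7 to a five-membered ring.

B: The step drawn here, read from left to right, is an intramolecular Diels-Alder reaction. Where was the geometry found?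

A: The saddle point and the minima on both sides were optimised at B3LYP-D3(BJ)/def2-SVP in the gas phase. Every other level here is a single point on those geometries. At the saddle point the ring fusion is cis.

B: How high is the barrier, then, and how far does the number differ from level to level?

A: Energies are given in electronic energy at B3LYP-D3(BJ)/def2-SVP in the gas phase, unless something else is named, and a barrier is counted from the reactant at its lowest located minimum. The calculation gives a barrier in electronic energy above the reactant at its lowest located minimum at B3LYP-D3(BJ)/def2-SVP in the gas phase that comes to 19.0 kcal/mol. The step also has a -36.9 kcal/mol reaction energy in electronic energy between the separate, relaxed molecules of the two sides at B3LYP-D3(BJ)/def2-SVP in the gas phase.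

B: What about M06-2X/6-311+G(d,p)?

A: This single point shows a barrier in electronic energy above the reactant at its lowest located minimum at M06-2X/6-311+G(d,p)//B3LYP-D3(BJ)/def2-SVP in the gas phase that comes to 22.0 kcal/mol. Going from B3LYP-D3(BJ)/def2-SVP to M06-2X/6-311+G(d,p)//B3LYP-D3(BJ)/def2-SVP, in electronic energy in the gas phase, raises the barrier, counted from the reactant at its lowest located minimum, by 3.1 kcal/mol. Beside it stands a -38.7 kcal/mol reaction energy in electronic energy between the separate, relaxed molecules of the two sides at M06-2X/6-311+G(d,p)//B3LYP-D3(BJ)/def2-SVP in the gas phase.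

B: Now one functional with two basis sets: ωB97X-D/def2-SVP, then ωB97X-D/def2-TZVP.

A: The first of the pair yields a barrier in electronic energy above the reactant at its lowest located minimum at ωB97X-D/def2-SVP//B3LYP-D3(BJ)/def2-SVP in the gas phase that comes to 22.5 kcal/mol. Going from B3LYP-D3(BJ)/def2-SVP to ωB97X-D/def2-SVP//B3LYP-D3(BJ)/def2-SVP, in electronic energy in the gas phase, raises the barrier, counted from the reactant at its lowest located minimum, by 3.5 kcal/mol. For the two sides, the computed value is a -45.4 kcal/mol reaction energy in electronic energy between the separate, relaxed molecules of the two sides at ωB97X-D/def2-SVP//B3LYP-D3(BJ)/def2-SVP in the gas phase.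

B: And the second of the pair?

A: There the step has a barrier in electronic energy above the reactant at its lowest located minimum at ωB97X-D/def2-TZVP//B3LYP-D3(BJ)/def2-SVP in the gas phase that comes to 24.3 kcal/mol. Going from B3LYP-D3(BJ)/def2-SVP to ωB97X-D/def2-TZVP//B3LYP-D3(BJ)/def2-SVP, in electronic energy in the gas phase, raises the barrier, counted from the reactant at its lowest located minimum, by 5.3 kcal/mol. With it comes a -40.3 kcal/mol reaction energy in electronic energy between the separate, relaxed molecules of the two sides at ωB97X-D/def2-TZVP//B3LYP-D3(BJ)/def2-SVP in the gas phase.

B: One level remains, ωB97M-V/def2-TZVP. What does it give?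

A: It yields a barrier in electronic energy above the reactant at its lowest located minimum at ωB97M-V/def2-TZVP//B3LYP-D3(BJ)/def2-SVP in the gas phase that comes to 23.6 kcal/mol. Going from B3LYP-D3(BJ)/def2-SVP to ωB97M-V/def2-TZVP//B3LYP-D3(BJ)/def2-SVP, in electronic energy in the gas phase, raises the barrier, counted from the reactant at its lowest located minimum, by 4.6 kcal/mol. The two sides stand at a -40.2 kcal/mol reaction energy in electronic energy between the separate, relaxed molecules of the two sides at ωB97M-V/def2-TZVP//B3LYP-D3(BJ)/def2-SVP in the gas phase.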